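`[CH:2]#[N+:1][NH-:5].CC/[CH:3]=[CH:4]\C>>CC[C@H:3]1[NH:5][N:1]=[CH:2][C@H:4]1C`

`[CH:2]#[N+:1][NH-:5].C/[CH:4]=[CH:3]\C#N>>C[C@H:4]1[CH:2]=[N:1][NH:5][C@H:3]1C#N`

The two reactions shown share their class: either one, taken from left to right as drawn, is a 1,3-dipolar cycloaddition of a nitrile imine to an alkene.

The ethyl member and the cyano member share one left-hand partner, the nitrile imine `[CH:2]#[N+:1][NH-:5]`, with C2 bonded to N1 and N1 bonded to N5, a positive formal charge on N1 and a negative one on N5. In each member its partner is an alkene with a double bond between C3 and C4 and a methyl group on C4. The right-hand side of each reaction is a single molecule, with C3, N5, N1, C2 and C4 in a five-membered ring. That ring has two new bonds, C2-C4 and N5-C3. The formal charges on N1 and N5 are gone. C2-N1, triple on the left-hand side, is double on the right-hand side, and C4-C3 drops to a single bond. The changed group is ethyl in the ethyl member and cyano in the cyano member; on both sides it is bonded directly to C3, one of the atoms whose bonds change.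

The reaction energies compared are electronic ones, from the single level B3LYP-D3(BJ)/def2-SVP; the same structures, those optimised in the gas phase, are used in both media; for both members the reaction energy is taken between the separate, relaxed molecules of the two sides, right-hand side less left-hand side; reaction energies are ranked with their signs, the more negative being the lower, and not ranked at 1.0 kcal/mol or less apart.

Taken in the gas phase, the reaction energy is -62.6 kcal/mol in the ethyl member's case and -56.2 kcal/mol in the cyano member's: a difference of 6.4 kcal/mol, and the ethyl member lies lower.

In a conductor-like polarizable continuum model of toluene the reaction energy of the ethyl member is -61.9 kcal/mol and that of the cyano member -55.3 kcal/mol: the ethyl member is lower in reaction energy by 6.6 kcal/mol.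

Subtracting the ethyl member's reaction energy from the cyano member's gives the energy of a formal exchange: the cyano member's reaction forwards, the ethyl member's backwards.

Putting the conductor-like model of toluene in place of the gas phase shifts the ethyl member's reaction energy by +0.7 kcal/mol and the cyano member's by +0.9 kcal/mol; the difference between the two changes by 0.2 kcal/mol, from +6.4 kcal/mol to +6.6 kcal/mol.

Within the class (149 counted pairs from 178 reactions), this change of medium shifts a reaction energy by 0.7 kcal/mol and the difference within a pair by 0.4 kcal/mol, median sizes; in eight pairs out of ten the difference changes by at most 0.6 kcal/mol; for the 101 pairs that can be ranked in the gas phase, the ranking in the conductor-like model of toluene is the same in 92, reversed in none and too close to call in 9; this pair is part of that count.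

For a pair of the class that was not counted, the difference in the conductor-like model of toluene can be put equal to the one in the gas phase, a rule that is off by 0.6 kcal/mol or less eight times out of ten; the ranking is kept in 92 of 101 ranked pairs; one reaction energy alone shifts by 0.7 kcal/mol in the median, more than the 0.4 kcal/mol of a difference but short of double; whether the continuum model is right in itself, these counts do not say.

In this pair the difference changes by 0.2 kcal/mol, within the rule's 0.6 kcal/mol; and the ethyl member keeps the lower reaction energy from the gas phase to the conductor-like model of toluene.

How often such an estimate holds was counted on some computed cases of the class; for further cases it may hold less often.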